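The reaction `C[C:9]1=[C:5](c2ccco2)[N:10](C)[C:2](=[O:3])[C:8]1=[O:4]>>C[C:9](/[C:5](c1ccco1)=[N:10]/C)=[C:8]=[O:4].[C-:2]#[O+:3]` starts from a five-membered ring built from C2, C8, C9, C5 and N10. N10 carries a methyl group and is bonded to C5 and C2. C5 carries a furan ring, attached through the furan carbon next to its oxygen, and C9 carries a second methyl group. C5 and C9 share the one carbon-carbon double bond of the ring. C2 and C8 are neighbouring carbonyl carbons, with O3 on C2 and O4 on C8, so the ring holds an amide at N10-C2 with a ketone directly beside it. C2 is thus bonded to N10, C8 and O3, and it is the one ring atom that leaves. Two bonds break, N10-C2 and C2-C8, and no bond forms. C2 departs with O3 as carbon monoxide, and one molecule becomes two. The remaining ring atoms open into a chain that runs from N10 through C5 and C9 to C8. The three ring bonds that survive all change as drawn. N10-C5 rises to a double bond, so N10 becomes an imine nitrogen that keeps its methyl group. C9-C5 drops to a single bond. C8-C9 rises to a double bond, so C8 carries double bonds to both C9 and O4, the ketene unit of the open product. The furan ring and both methyl groups stay as drawn on their atoms. The reactant and the ketene carry no formal charge, and carbon monoxide is drawn with a negative carbon and a positive oxygen.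

No structure was relaxed in a solvent: each number there rests on single points at the gas-phase geometries and is set against the gas phase; energies are electronic, at B3LYP-D3(BJ)/def2-SVP, the barrier counted from the minimum at the reactant end of the path; 0.5 kcal/mol or less counts as about the same. The calculation gives a barrier of 52.5 kcal/mol in the gas phase. With the conductor-like model, acetonitrile raises the barrier by 5.6 kcal/mol; toluene raises it by 2.9 kcal/mol. With SMD, acetonitrile raises the barrier by 7.0 kcal/mol; toluene raises it by 4.6 kcal/mol. Between the conductor-like model and SMD the barrier differs most for toluene: by 1.7 kcal/mol, SMD's being the higher. The charges are IAO charges. The labelled atoms are the ring atoms C2, C8, C9, C5 and N10 and the carbonyl oxygens O3 and O4, and at them N10-C2 and C2-C8 break, N10-C5 and C8-C9 rise to double bonds, C9-C5 drops to a single bond and C2-O3 becomes the triple bond of carbon monoxide. The labelled atoms bear 0.11 e less charge, whatever its sign, at the transition state than at the reactant end of the path. Take 100 steps computed alike whose labelled atoms bear over 0.10 e less charge, signs aside, at the transition state: acetonitrile in the conductor-like model lowers the barrier in 31 of them, leaves it about the same in 36 and raises it in 33; this step is among the 33 with the higher barrier; in SMD acetonitrile raises this step's barrier.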